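Notes to self on what "the barrier" means for this one.

Reading the structures in `O=[N+]([O-])c1ccc(C[C:3]#[CH:1])cc1.C[B:9](Cl)[Cl:6]>>C[B:9](Cl)/[C:3](Cc1ccc([N+](=O)[O-])cc1)=[CH:1]\[Cl:6]`: C1 is the terminal alkyne carbon and carries one hydrogen, while C3 carries a methylene group, and that methylene leads to a benzene ring with a nitro group para to it. B9 carries a methyl group and two chlorines, and Cl6 is one of those chlorines. C3-B9 and C1-Cl6 are the two bonds that form, and B9-Cl6 is the one bond that breaks. B9 keeps its methyl group and its second chlorine. The carbon-carbon triple bond is drawn as a double bond in the product.

The step drawn here, read from left to right, is a haloboration of an alkyne, boron and the halogen adding to one side over four centres.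

Two things are open. How high is the saddle point of this step? And from which starting point, in which kind of energy, should that height be quoted?

Energies are given in electronic energy at ωB97M-V/def2-TZVP//B3LYP-D3(BJ)/def2-SVP in the gas phase and a barrier is counted from the separated molecules, unless something else is named. Start with the plain case: the calculation gives a barrier of 20.6 kcal/mol above the separated molecules, in electronic energy at ωB97M-V/def2-TZVP//B3LYP-D3(BJ)/def2-SVP in the gas phase. Next on the ladder stands a barrier of 21.6 kcal/mol above the separated molecules, in electronic energy with zero-point energy at ωB97M-V/def2-TZVP//B3LYP-D3(BJ)/def2-SVP in the gas phase. The enthalpy rung is a barrier of 21.1 kcal/mol above the separated molecules, in enthalpy at ωB97M-V/def2-TZVP//B3LYP-D3(BJ)/def2-SVP in the gas phase. Harmonic free energy comes out at a barrier of 34.7 kcal/mol above the separated molecules, in free energy (harmonic, 1 atm) at ωB97M-V/def2-TZVP//B3LYP-D3(BJ)/def2-SVP in the gas phase.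

The treatment after Grimme places the entropy of each vibration between that of a harmonic oscillator and that of a free rotor, closer to the rotor the softer the vibration, and it leaves zero-point energy and enthalpy harmonic. Treated that way, the saddle point stands at a barrier of 35.8 kcal/mol above the separated molecules, in free energy (low modes after Grimme, 1 atm) at ωB97M-V/def2-TZVP//B3LYP-D3(BJ)/def2-SVP in the gas phase.

Then the standard state. The harmonic rung now reads as a barrier of 32.8 kcal/mol above the separated molecules, in free energy (harmonic, 1 M) at ωB97M-V/def2-TZVP//B3LYP-D3(BJ)/def2-SVP in the gas phase. Its low-mode partner is a barrier of 33.9 kcal/mol above the separated molecules, in free energy (low modes after Grimme, 1 M) at ωB97M-V/def2-TZVP//B3LYP-D3(BJ)/def2-SVP in the gas phase.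

All of that counts from the separated molecules. The two partners also form a complex, and that minimum at the reactant end of the path is a second starting point. Counting from there, the calculation has a barrier of 25.7 kcal/mol above the complex of the two partners, in electronic energy at ωB97M-V/def2-TZVP//B3LYP-D3(BJ)/def2-SVP in the gas phase. The harmonic free energy from the same complex is a barrier of 28.5 kcal/mol above the complex of the two partners, in free energy (harmonic, 1 atm) at ωB97M-V/def2-TZVP//B3LYP-D3(BJ)/def2-SVP in the gas phase. With the low modes treated after Grimme, the saddle point lies at a barrier of 27.6 kcal/mol above the complex of the two partners, in free energy (low modes after Grimme, 1 atm) at ωB97M-V/def2-TZVP//B3LYP-D3(BJ)/def2-SVP in the gas phase.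

How far apart do the two starting points lie for the bare electronic energy? Counted from the complex of the two partners the barrier in electronic energy at B3LYP-D3(BJ)/def2-SVP in the gas phase is 7.3 kcal/mol higher than counted from the separated molecules. Keep basis-set superposition in mind: with a double-zeta basis, partners that sit close use each other's basis functions, so the complex and the saddle point both come out a few kcal/mol too low relative to the separated molecules.

Where does the step lead? The path has a reaction energy of -9.7 kcal/mol between the minima at the two ends of the path, in electronic energy at ωB97M-V/def2-TZVP//B3LYP-D3(BJ)/def2-SVP in the gas phase. The step also shows a reaction energy of -11.3 kcal/mol between the minima at the two ends of the path, in electronic energy at B3LYP-D3(BJ)/def2-SVP in the gas phase.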